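`FC(F)(F)[CH:4]1[CH:1]=[CH:3][CH:9]=[CH:7]1>>FC(F)(F)[C:4]1=[CH:1][CH:3]=[CH:9][CH2:7]1`

`N#C[CH:4]1[CH:1]=[CH:3][CH:9]=[CH:7]1>>N#C[C:4]1=[CH:1][CH:3]=[CH:9][CH2:7]1`

Read from left to right, both reactions drawn here are of one class: each is a [1,5]-sigmatropic hydrogen shift.

Same in the trifluoromethyl member and the cyano member: a five-membered all-carbon ring, a cyclopentadiene, with two ring double bonds and one saturated ring carbon. That saturated carbon is C4, joined to C1 and C7 and carrying H4. C1-C3 and C9-C7 are the double bonds, linked through C3-C9. In both members H4-C4 breaks and H4-C7 forms, and the hydrogen ends up on the ring neighbour of C4. C4-C1 rises to a double bond and C3-C9 rises to a double bond; C1-C3 drops to a single bond and C9-C7 drops to a single bond. The one change between the members is the group on C4: a trifluoromethyl group in one, a cyano group in the other. It sits directly on the atom that loses H4. Each product is again a cyclopentadiene, an isomer of its reactant: the group stays on C4, now a double-bond carbon, and C7 is the ring's methylene carbon, holding the former H4.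

The geometries come from the gas phase for both media; electronic energy and the level B3LYP-D3(BJ)/def2-SVP apply to every barrier here; the two barriers have the same kind of zero: the reactant at its lowest located minimum; two barriers that lie 1.0 kcal/mol or less apart count as too close to call.

The barriers in the gas phase are 27.1 kcal/mol for the trifluoromethyl member and 22.7 kcal/mol for the cyano member; the gap is 4.4 kcal/mol, and the lower barrier is the cyano member's.

In a conductor-like polarizable continuum model of acetonitrile, the trifluoromethyl member has a barrier of 26.9 kcal/mol and the cyano member one of 22.6 kcal/mol, a gap of 4.3 kcal/mol with the cyano member as the lower.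

The trifluoromethyl member's barrier moves by -0.2 kcal/mol from the gas phase to the conductor-like model of acetonitrile, the cyano member's by -0.1 kcal/mol; the gap between the two, counted as the cyano member's barrier less the trifluoromethyl member's, changes from -4.4 kcal/mol to -4.3 kcal/mol, by 0.1 kcal/mol.

Among 155 counted pairs that 114 reactions of the class form, the sizes of the moves have these medians: 0.4 kcal/mol for a barrier, 0.2 kcal/mol for a gap; for eight of ten gaps the move is 0.6 kcal/mol or less; where the gap is called in the gas phase, in 61 pairs, the order holds in the conductor-like model of acetonitrile in 56, turns in none and is too close to call in 5; this pair is among those counted.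

If a further pair of this class is in question, take the gap in the gas phase as the estimate of the gap in the conductor-like model of acetonitrile, usually to within 0.6 kcal/mol; against a gap's 0.2 kcal/mol, a barrier's own median move is 0.4 kcal/mol: twice as much or more; what is counted is what the change of medium does to a pair's gap, not the error of the continuum model.

This pair's gap moves by 0.1 kcal/mol, within the allowance of 0.6 kcal/mol; and the order stands: the lower barrier is the cyano member's in the gas phase and in the conductor-like model of acetonitrile.

How often such an estimate holds was counted on some computed cases of the class; for further cases it may hold less often.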